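The forecaster reasoned that a bridging azo unit should leave here as dinitrogen in a retro-cycloaddition. The reactant `CC(C)C(=O)[C@H]1C[C@H:7]2[CH:6]=[N:5][C@@H:4]1[N:2]=[N:8]2` has a six-membered ring that carries an isopropyl ketone. Within that ring N5 and C6 form an imine, and an azo bridge spans C4 and C7, with N2 on C4 and N8 on C7. Loss of the bridge requires that C7-N8 and N2-C4 break. N8-N2 becomes the triple bond of dinitrogen, C7-C6 rises to a double bond, C4-N5 rises to a double bond, and N5-C6 drops to a single bond. What remains of the frame is `CC(C)C(=O)[C@@H]1C=NC=CC1`.

The forecaster reasoned that the formation of dinitrogen would pull the step strongly forward. The transition state should therefore be early. The two bridging bonds were expected to differ. The forecaster argued that the lone pair of N5 could push electron density into the breaking N2-C4 bond. It reasoned that cleaving this bond would turn C4 directly into an imine carbon. The forecaster judged that C7 would have no such assistance. For that reason N2-C4 was expected to stretch further than C7-N8 at the transition state. The forecaster reasoned that breaking two sigma bonds at once would cost energy. It reasoned that the imine already in the ring and the assistance at C4 should lower that cost.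

The calculation locates a saddle point with a single imaginary frequency of 509i cm-1. On the side of C7 the optimised structures have a C7-N8 distance of 1.51 Å at the reactant end of the path and a C7-N8 distance of 1.86 Å at the transition state. The forecast of 1.95 Å for C7-N8 came out 0.09 Å too long, which counts as a hit. On the side of C4 the frame has an N2-C4 distance of 1.51 Å at the reactant end of the path and an N2-C4 distance of 1.80 Å at the transition state. The forecast of 2.25 Å for N2-C4 came out 0.45 Å too long. Set side by side at the saddle point, C7-N8 at the transition state, 1.86 Å, is longer than N2-C4, 1.80 Å. The forecast that N2-C4 would stretch further than C7-N8 does not hold. The motion across the saddle point involves both bridging bonds. Of the stretching of the two breaking bonds in the imaginary mode, C7-N8 makes up 57%.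

Bond orders give a second view of the same structure. The bond orders are of Wiberg's kind, in the IAO basis and the charges are IAO charges, at B3LYP-D3(BJ)/def2-SVP. The bond order of C7-N8 at the transition state, 0.55, and that of N2-C4, 0.59, are about the same. The unit on its way out as dinitrogen shows a bond order of 2.34 for N8-N2 at the transition state. Inside the ring the calculation has a bond order of 1.26 for C7-C6, a bond order of 1.27 for C4-N5 and a bond order of 1.57 for N5-C6. The bridge nitrogens come next, through their charges. One end of the azo unit shows N8 with a charge of -0.10 e at the reactant end of the path and N8 with a charge of -0.06 e at the transition state. The other end shows N2 with a charge of -0.11 e at the reactant end of the path and N2 with a charge of -0.07 e at the transition state.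

How far have the two breaking bonds come at the saddle point? C7-N8 has made 41% of its change in bond order, and N2-C4 has made 37% of its change in bond order. C7-N8 and N2-C4 are about equally far along at the transition state, with a synchronicity of 0.95 at the transition state. On average the two breaking bonds stand at 39% of their change in bond order at the transition state. The blind forecast that the transition state would be early holds: this is an early transition state. Along the reaction coordinate, the path has a single stage.

The energy of the step is the remaining question. Unless something else is named, an energy here is an electronic energy at ωB97M-V/def2-TZVP on geometries from B3LYP-D3(BJ)/def2-SVP in the gas phase, and a barrier is counted from the minimum at the reactant end of the path. For the change from the bridged reactant to the opened ring and dinitrogen, the calculation gives a reaction energy of -33.4 kcal/mol in electronic energy between the minima at the two ends of the path at ωB97M-V/def2-TZVP//B3LYP-D3(BJ)/def2-SVP in the gas phase. The climb to the saddle point comes out as an 11.6 kcal/mol barrier in electronic energy above the minimum at the reactant end of the path at ωB97M-V/def2-TZVP//B3LYP-D3(BJ)/def2-SVP in the gas phase. The blind forecast of 28.0 kcal/mol for the barrier in electronic energy above the minimum at the reactant end of the path at ωB97M-V/def2-TZVP//B3LYP-D3(BJ)/def2-SVP in the gas phase came out 16.4 kcal/mol too high.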